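The forecaster could see the structures, the two bonds that change, the level and the medium; what it could not see was any number of the calculation. The reaction as drawn is `COCc1cc[c:9]([N+:7]#[C-:4])cc1>>COCc1cc[c:9]([C:4]#[N:7])cc1`. The step drawn here, read from left to right, is a rearrangement of an isocyanide to a nitrile.

Read from the left, the ring carbon C9 carries N7, and N7 is joined by a triple bond to the end carbon C4. In this drawing N7 bears the formal positive charge and C4 the formal negative one. The methoxymethyl group stands on the ring opposite C9, and none of its bonds changes. Read from the right, C9 carries C4, C4 is joined by a triple bond to N7, and neither atom bears a formal charge. C9-C4 forms and C9-N7 breaks. Both bonds that change end at C9, and each joins it to one atom of the same triple-bonded pair. That pair stays joined in the drawing on both sides.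

What should such a shift cost, and what should its saddle point look like? The forecaster pictured a bridged transition state with C9 held between N7 and C4. The forecaster reasoned that a strong bond from the ring carbon to nitrogen would have to be partly broken. It reasoned that the cyanide unit would also have to swing through the bridged geometry. The forecaster concluded that these two costs would fix the height of the barrier.

For the geometry, the two changing bonds were expected to be elongated and roughly comparable. The forecaster expected C9-N7 to be stretched but still unbroken. The new C9-C4 bond was thought to be still rather long at that point. The forecaster reasoned that the nitrile would be much more stable than the isocyanide, so it expected a transition state that would come early, close to the reactant.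

How high is the climb from the isocyanide? The level is ωB97M-V/def2-TZVP//B3LYP-D3(BJ)/def2-SVP in the gas phase and the energies are given in electronic energy, unless something else is named; a barrier is counted from the minimum at the reactant end of the path. A set of five levels speaks to this question. On the geometries optimised at B3LYP-D3(BJ)/def2-SVP, the saddle point's and those of the minima on both sides, the barrier in electronic energy above the minimum at the reactant end of the path in the gas phase comes to 42.0 kcal/mol at B3LYP-D3(BJ)/def2-SVP, 38.6 kcal/mol at B3LYP/6-31G(d), 38.4 kcal/mol at M06-2X/6-31G(d), 42.0 kcal/mol at ωB97X-D/def2-SVP and 37.1 kcal/mol at ωB97M-V/def2-TZVP. The blind forecast of 38.0 kcal/mol for the barrier in electronic energy above the minimum at the reactant end of the path at ωB97M-V/def2-TZVP//B3LYP-D3(BJ)/def2-SVP in the gas phase came out 0.9 kcal/mol too high, which counts as a hit.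

And where does the path end, measured from its start? The step comes with a -19.9 kcal/mol reaction energy in electronic energy between the minima at the two ends of the path at ωB97M-V/def2-TZVP//B3LYP-D3(BJ)/def2-SVP in the gas phase.

Does a continuum around the molecule move the climb? Going from the gas phase to the SMD (solvation model based on density) continuum model of acetonitrile at B3LYP-D3(BJ)/def2-SVP, in electronic energy, moves the barrier, counted from the reactant at its lowest located minimum, by 0.6 kcal/mol, which counts as about the same. A second medium gives one more case. Going from the gas phase to the SMD (solvation model based on density) continuum model of toluene at B3LYP-D3(BJ)/def2-SVP, in electronic energy, moves the barrier, counted from the reactant at its lowest located minimum, by 0.4 kcal/mol, which counts as about the same.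

The question now turns to the shape of the transition state, and two distances describe it: the one from C9 to N7 and the one from C9 to C4. The bond that breaks comes up for inspection here. The optimised structures give C9-N7 measuring 1.38 Å at the reactant end of the path and C9-N7 measuring 1.79 Å at the transition state. The forecast of 1.85 Å for C9-N7 came out 0.06 Å too long, which counts as a hit.

The new bond is the next to ask about. The computed path has C9-C4 measuring 1.44 Å at the product end of the path and C9-C4 measuring 1.64 Å at the transition state. On this bond, the forecast of 1.95 Å for C9-C4 came out 0.31 Å too long.

Next comes the electron count on the three reacting atoms. By bond order is meant the Wiberg bond order in the IAO basis, by charge the IAO charge, at B3LYP-D3(BJ)/def2-SVP. The ring atom C9 carries a charge of 0.08 e on C9 at the reactant end of the path and a charge of 0.09 e on C9 at the transition state. The atom N7 carries a charge of -0.10 e on N7 at the reactant end of the path and a charge of -0.17 e on N7 at the transition state. The atom C4 carries a charge of -0.08 e on C4 at the reactant end of the path and a charge of -0.07 e on C4 at the transition state.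

How far have the two bonds come at the saddle point? The calculation assigns a C9-C4 bond order of 0.69 and a C9-N7 bond order of 0.44. C9-C4 has made 63% of its change in bond order. C9-N7 has made 60% of its change in bond order. The two forming and breaking bonds have made 61% of their change in bond order on average. The step has a synchronicity of 0.98 at the transition state. Along the path the bonds change in one stage. As to its position along the path, the blind forecast that the transition state would be early does not hold: the transition state is late.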